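`C/[C:1](N)=[C:2](N)\[C:4](N)=[CH:7]/C`

Question: how does the open chain below close to a four-membered ring, how high is the barrier, and where on the path does the transition state lie?

C1 carries a methyl group and an amino group. C2 and C4 carry one amino group each. C7 carries a methyl group and a hydrogen. The reaction as drawn is `C/[C:1](N)=[C:2](N)\[C:4](N)=[CH:7]/C>>C[C:1]1(N)[C:2](N)=[C:4](N)[CH:7]1C`. In the reactant, the double bonds are C2-C1 and C4-C7, and the single bond C2-C4 links them, so C1 and C7 are the two ends of a chain of four carbons. C1-C7 forms as the one new bond. C2-C1 and C4-C7 each drop to a single bond, and C2-C4 rises to a double bond. Nothing breaks. In the product, C1, C2, C4 and C7 make up the ring, C1 holds its methyl and amino groups and no hydrogen, C7 keeps its hydrogen and methyl group, and both amino groups of C2 and C4 stand on the ring's double bond.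

From these structures one would expect a thermal four-electron electrocyclic closure, in which the two ends of the chain would rotate toward one another. The forecaster reasoned that with one bond forming and nothing breaking outright the path should run in a single stage. The three amino groups were thought to stabilise the open form by donating into the conjugated chain. The product would keep only the conjugation across C2-C4, and it would put the amino group of C1 on a saturated ring carbon. The ring itself would add a further cost. The forecaster concluded that the closure should be uphill in energy. It reasoned that an uphill closure should have a product-like transition state, and that this transition state should therefore be late. For the barrier, the forecaster argued that the intrinsic cost of closing such a chain should be offset in part by the amino groups at the transition state, and that the heavy substitution of the ring should add to that cost again.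

Now the path, read from the reactant end. What follows is electronic energy at B3LYP-D3(BJ)/def2-SVP in the gas phase wherever nothing else is named, with each barrier counted from the minimum at the reactant end of the path. The bond orders are of Wiberg's kind, in the IAO basis. The atoms to watch are C1 and C7, the ends of the chain that must meet, and the gap between them is the thing to read at each point: at 2% of the stretch of the path in which the bonds change the electronic energy at B3LYP-D3(BJ)/def2-SVP in the gas phase is 18.4 kcal/mol above the minimum at the reactant end of the path, with C1-C7 at 2.75 Å (bond order 0.10).

Where does the transition state lie? The transition state lies at 56% of the stretch of the path in which the bonds change. How far has the new ring bond come around this region? C1-C7 is half changed at 59% of that stretch. The next look at C1 and C7 falls on the saddle point itself: at 56% of the stretch of the path in which the bonds change the electronic energy at B3LYP-D3(BJ)/def2-SVP in the gas phase is 35.3 kcal/mol above the minimum at the reactant end of the path, with C1-C7 at 2.22 Å (bond order 0.45). The point at 56% of that stretch is not the path's end: its energy stands 23.1 kcal/mol above the minimum at the product end of the path. The step as a whole carries a reaction energy in electronic energy between the minima at the two ends of the path at B3LYP-D3(BJ)/def2-SVP in the gas phase that comes to 12.2 kcal/mol.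

How high is the saddle point? Its height is a barrier of 35.3 kcal/mol in electronic energy above the minimum at the reactant end of the path at B3LYP-D3(BJ)/def2-SVP in the gas phase. Beside it stands a barrier of 37.1 kcal/mol in electronic energy above the minimum at the reactant end of the path at ωB97M-V/def2-TZVP//B3LYP-D3(BJ)/def2-SVP in the gas phase. The blind forecast of 38.0 kcal/mol for the barrier in electronic energy above the minimum at the reactant end of the path at B3LYP-D3(BJ)/def2-SVP in the gas phase was 2.7 kcal/mol too high. On the place of the saddle point, the blind forecast that the transition state would be late does not hold: judged by how far the bond changes have come, the transition state is central. The forecast that the path would run in one stage holds: the path runs in one stage.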